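Start with the ring of `[H]/N=C1\CC(C)[CH:2](C)[N:5]1C` as drawn. The ring has five atoms, one nitrogen and four carbons. C2 holds a methyl group and the hydrogen H2, and its other two bonds go to N5 and to a methine carbon that bears a methyl group of its own. N5 also carries a methyl group, and its third bond goes to the ring carbon that holds the exocyclic imine. A methylene carbon closes the ring between that imine carbon and the methine carbon.

The step as drawn is `[H]/N=C1\CC(C)[CH:2](C)[N:5]1C>>[H]/N=C1\C[C@H](C)[C-:2](C)[N@H+:5]1C`. H2 moves from C2 to the neighbouring N5, so C2-H2 breaks and N5-H2 forms. These are the only two bonds that change. The right-hand side shows a negative charge on C2 and a positive charge on N5, which now has four bonds, and the molecule as a whole stays neutral.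

From the structures alone, the forecaster reasoned that H2 would have to pass through a tight triangle with C2 and N5. It expected badly bent partial bonds in that triangle. The forecaster argued that nothing on or near C2 could spread the negative charge. It reasoned that N5 would lose the conjugation of its lone pair with the imine once H2 arrived. The product should therefore lie well above the reactant, and the transition state should look much like it. The forecaster judged that the bent triangle and the costly product would both push the barrier up. The transition state was expected to be late, with the carbon-hydrogen bond largely broken and the nitrogen-hydrogen bond only partly formed. The forecaster expected C2-H2 to change before N5-H2, with H2 swinging over only late in the approach. It expected one continuous stage through one transition state.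

Now for the calculation. Unless something else is named, an energy here is an electronic energy at B3LYP-D3(BJ)/def2-SVP in the gas phase, and a barrier is counted from the minimum at the reactant end of the path. Throughout, charges are IAO charges and bond orders are Wiberg bond orders in the IAO basis.

The thing to watch along the path is where H2 stands between C2 and N5, read from the two lengths and the two bond orders. 27% into the stretch of the path in which the bonds change, the electronic energy at B3LYP-D3(BJ)/def2-SVP in the gas phase stands at 75.5 kcal/mol above the minimum at the reactant end of the path; N5-H2 is 1.34 Å long (bond order 0.20), C2-H2 is 1.24 Å long (0.70).

Do the two bonds change together or one after the other? Each bond has its own halfway mark to look up. C2-H2 is half changed at 47% of the stretch of the path in which the bonds change; N5-H2 is half changed at 49% of that stretch. The blind forecast that C2-H2 would change before N5-H2 along the path stays open: the calculation does not settle it.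

Next comes the saddle point itself, the top of the energy profile for this hydrogen shift. Where does the transition state lie? The transition state lies at 64% of the stretch of the path in which the bonds change. The blind forecast that the transition state would be late holds: judged by how far the bond changes have come, the transition state is late.

How high is that point? The climb comes out as a 91.1 kcal/mol barrier in electronic energy above the minimum at the reactant end of the path at B3LYP-D3(BJ)/def2-SVP in the gas phase. Right beside it stands an 89.6 kcal/mol barrier in electronic energy above the minimum at the reactant end of the path at ωB97M-V/def2-TZVP//B3LYP-D3(BJ)/def2-SVP in the gas phase. The blind forecast of 70.0 kcal/mol for the barrier in electronic energy above the minimum at the reactant end of the path at B3LYP-D3(BJ)/def2-SVP in the gas phase came out 21.1 kcal/mol too low. As for the shape of the whole path, the blind forecast that the path would run in one stage holds: along the path the bonds change in one stage.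

Past the saddle point, read the same two lengths and bond orders once more. 78% into the stretch of the path in which the bonds change, the electronic energy at B3LYP-D3(BJ)/def2-SVP in the gas phase stands at 90.0 kcal/mol above the minimum at the reactant end of the path; N5-H2 is 1.05 Å long (bond order 0.71), C2-H2 is 1.64 Å long (0.14). At 78% of that stretch the path is not yet at its end: the energy there lies 11.0 kcal/mol above the minimum at the product end of the path. For the step, the calculation finds a reaction energy in electronic energy between the minima at the two ends of the path at B3LYP-D3(BJ)/def2-SVP in the gas phase that comes to 79.0 kcal/mol.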